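A: Take `c1cc([C@@H:7]2[CH:9]=[CH:1][CH2:5][CH:6]=[CH:4]2)ccn1>>c1cc(-[c:7]2[cH:9][cH:1][cH:5][cH:6][cH:4]2)ccn1.[H][H]`. Start with what sits on the reacting carbons: C7 carries one hydrogen, H7, and a pyridine ring, joined through the ring carbon opposite the nitrogen, while C5, across the ring from C7, is a methylene carbon with H5 and a second hydrogen.

B: And their neighbours?

A: C7 is bonded to C9 and C4, C5 is bonded to C1 and C6, and each of those four carbons carries one hydrogen. C9-C1 and C6-C4 are the two double bonds as drawn. The carbocycle is a six-membered ring.

B: What stands on the product side?

A: A phenyl ring that holds C7 and still bears the pyridine ring there, plus a hydrogen molecule. H7-C7 breaks, C5-H5 breaks, and H7-H5 forms.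

B: So two carbon-hydrogen bonds go and one hydrogen-hydrogen bond appears. What of the second hydrogen on C5?

A: It stays on C5, and it is the hydrogen that C5 bears in the product.

B: And the ring bonds?

A: C7-C9, C7-C4, C1-C5 and C5-C6 are single as drawn and gain double-bond character. C9-C1 and C6-C4 end as bonds of the phenyl ring, drawn alike with the other four.

B: Does anything change in the pyridine ring, or in its link to C7?

A: The drawn structures show the same bonds there on both sides.

B: H7 and H5 start on opposite ends of the carbocycle, then.

A: Yes. Two ring carbons separate C7 from C5 on each path around the ring: C9 and C1 on one, C4 and C6 on the other.

B: How high is the pass between the two sides?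

A: Energies are electronic, at B3LYP-D3(BJ)/def2-SVP; the barrier is counted from the minimum at the reactant end of the path; each number in a solvent rests on single points at the gas-phase geometries and is set against the gas phase; 0.5 kcal/mol or less counts as about the same. The calculation finds a barrier of 45.3 kcal/mol in the gas phase for this step.

B: The conductor-like model lowers the barrier by 0.2 kcal/mol in acetonitrile and lowers it by 0.1 kcal/mol in toluene: both count as about the same as in the gas phase.

A: SMD leaves the barrier unchanged to the tenth of a kcal/mol in acetonitrile and raises it by 0.1 kcal/mol in toluene: both count as about the same as in the gas phase.

B: Which of the two continuum models is used, the conductor-like one or SMD, moves the barrier by no more than 0.5 kcal/mol for either solvent.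

A: Charges are IAO charges. The named atoms are the ring carbons C7, C9, C1, C5, C6 and C4 and the hydrogens H7 and H5: H7-C7 and C5-H5 break, H7-H5 forms, and the ring bonds among those carbons change their bond order. The named atoms bear 0.35 e less charge, whatever its sign, at the transition state than at the reactant end of the path. In every 100 steps computed alike whose named atoms bear over 0.10 e less charge, signs aside, at the transition state, acetonitrile in the conductor-like model lowers the barrier in 30, raises it in 35 and leaves it about the same in 35: this step belongs to the 35 with about the same barrier; in SMD acetonitrile leaves this step's barrier about the same.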